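In the reactant, the sulfonium ylide `C[S@+:2]([CH2-:1])[CH2:6][CH2:3]c1ccoc1`, S2 bears three carbon groups: a methyl group, the ylide carbon C1 and the methylene carbon C6, with a formal positive charge on S2 and a formal negative charge on C1. C6 is joined to C3, and C3 carries H3, one further hydrogen and a furan ring, attached through a ring carbon one atom removed from the ring oxygen. As drawn, the step is `C[S@+:2]([CH2-:1])[CH2:6][CH2:3]c1ccoc1>>C[S:2][CH3:1].c1cc([CH:3]=[CH2:6])co1`. The step drawn here, read from left to right, is an alpha',beta elimination of a free sulfonium ylide over five centres, the ylide carbon taking the beta hydrogen, giving an alkene and a sulfide. Both molecules on the product side are neutral and carry no formal charges. The sulfide is dimethyl sulfide, `C[S:2][CH3:1]`, in which S2 holds two methyl groups, one of them C1 with the former H3 as its third hydrogen. The alkene is a vinylfuran, `c1cc([CH:3]=[CH2:6])co1`, with C6 as its terminal methylene carbon and C3 as the ring-bound alkene carbon, bearing one hydrogen. H3-C1 forms. H3-C3 and C6-S2 break, and C3-C6 rises to a double bond. S2 is drawn as a stereocentre in the ylide, and the sulfide has none. By reaction energy is meant the difference between the separate, relaxed molecules of the two sides; both levels are run on one set of geometries, from B3LYP-D3(BJ)/def2-SVP; electronic energies in the gas phase are used throughout. From B3LYP/def2-SVP to B3LYP-D3(BJ)/def2-SVP this step's reaction energy goes from -41.4 kcal/mol to -34.6 kcal/mol: a shift of +6.8 kcal/mol. In this class, with 50 steps counted, the shift has a median of +7.3 kcal/mol, eight of ten from +5.0 kcal/mol to +9.6 kcal/mol; among those counted, this step lies inside that span. For a further step of this class, the class's rule gives its reaction energy at B3LYP-D3(BJ)/def2-SVP as the one at B3LYP/def2-SVP plus 7.3 kcal/mol, give or take 2.3 kcal/mol (how far the span above reaches from its median); it is the shift's spread that the margin measures: how near either level comes to the true value is another matter. For this step the rule yields -41.4 kcal/mol plus 7.3 kcal/mol, that is -34.1 kcal/mol, where B3LYP-D3(BJ)/def2-SVP gives -34.6 kcal/mol, 0.5 kcal/mol away, inside the margin.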